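Question: trace the step drawn below along its path from the reactant end to the product end, and state the height of its barrier.

Answer: at the reactant end of the path the two molecules stand as on the left of `CS(=O)(=O)[N:1]=[N+:2]=[N-:9].C[C:6](C=O)=[CH2:7]>>CS(=O)(=O)[N:1]1[N:2]=[N:9][CH2:7][C@@:6]1(C)C=O`. The step drawn here, read from left to right, is a 1,3-dipolar cycloaddition of an azide to an alkene. In the azide, the nitrogen chain runs N1, N2, N9. N1 carries the methylsulfonyl group, N2 bears the formal positive charge and N9 the formal negative charge. In the alkene, C6 carries a methyl group and a formyl group and is doubly bonded to C7, a methylene end.

Reading across the arrow, two bonds form: N1-C6 and N9-C7. They join the two ends of the nitrogen chain to the two alkene carbons, so a ring closes. The ring as drawn holds five atoms: N1, N2, N9, C7 and C6. N1-N2 drops to a single bond. C6-C7 drops to a single bond as well. In the ring, N1 still carries the methylsulfonyl group, C6 still carries the methyl and formyl groups, and C7 is the ring methylene.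

For the numbers that come now, unless something else is named, barriers are counted from the complex of the two partners and given in electronic energy, in the gas phase, at B3LYP-D3(BJ)/def2-SVP. Likewise, the bond orders are of Wiberg's kind, in the IAO basis.

Where does the transition state lie? The transition state comes at 42% of the stretch of the path in which the bonds change. The atoms to look at there are N1 and C6, and N9 and C7: at 42% of the stretch of the path in which the bonds change, the electronic energy at B3LYP-D3(BJ)/def2-SVP in the gas phase is 18.9 kcal/mol above the complex of the two partners, with N1-C6 at 2.22 Å (bond order 0.25), N9-C7 at 2.03 Å (0.43).

How far have the bond changes come at the transition state? Judged by how far the bond changes have come at the transition state, 35% on average (under 40% early, over 60% late), the transition state is early; the per cent of the stretch says where it lies on the way, which is another measure.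

How high is the barrier? The calculation gives an 18.9 kcal/mol barrier in electronic energy above the complex of the two partners at B3LYP-D3(BJ)/def2-SVP in the gas phase. Beside it stands a 22.8 kcal/mol barrier in electronic energy above the complex of the two partners at ωB97M-V/def2-TZVP//B3LYP-D3(BJ)/def2-SVP in the gas phase.

At the transition state the reacting atoms form a ring of five atoms, and the carbonyl group on C6 is s-cis: its oxygen stands on the same side of its bond to C6 as the double bond C6-C7. Along the path the bonds change in one stage.

The same atom pairs, N1 with C6 and N9 with C7, come up at the next point: at 98% of the stretch of the path in which the bonds change, the electronic energy at B3LYP-D3(BJ)/def2-SVP in the gas phase is 7.4 kcal/mol below the complex of the two partners, with N1-C6 at 1.62 Å (bond order 0.84), N9-C7 at 1.49 Å (0.98).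

The path goes on beyond the point at 98% of that stretch: the energy there is still 9.1 kcal/mol above the minimum at the product end of the path. For the whole step, the calculation finds a -16.5 kcal/mol reaction energy in electronic energy between the minima at the two ends of the path at B3LYP-D3(BJ)/def2-SVP in the gas phase.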